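Which ring of atoms holds the changing bonds in `[H]/N=[C:1](\[NH:8][C:6](=C)N)[NH:9]C>>[H]/N=[C:1](\[NH-:8])[N@H+:9](C)[C:6](=C)N`? The steps of one class all share one pattern of changing bonds between the same elements; in this step a carbon-nitrogen bond forms and a carbon-nitrogen bond breaks; the members are steps that start from one molecule, taken from two public data sets and computed anew. The sorting looks at the changing bonds and at which of them share an atom, at nothing beyond in the molecule; the members hold up to 9 non-hydrogen atoms.

Which atoms make up that ring? At the saddle point the reacting atoms form a ring of four: C1, N8, C6 and N9, with two carbons and two nitrogens.

What is the starting molecule? It is a single neutral open-chain molecule built on C1, a carbon that carries three nitrogens: a doubly bonded imine nitrogen with its hydrogen, N8 and N9. N8 bears one hydrogen and links C1 to C6. N9 bears one hydrogen and a methyl group, and as drawn it has no bond to C6. C6 carries a terminal methylene group through a double bond, and an amino group.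

Which bonds change as drawn? N9-C6 forms and N8-C6 breaks.

What is new in the product? The new bond gives N9 four bonds, to C1, C6, the methyl group and its hydrogen, along with a formal positive charge and a defined configuration. N8 now bears a formal negative charge, with its hydrogen and C1 as its two neighbours.

The two barriers told here count from the minimum at the reactant end of the path; in this class one molecule passes through the saddle point; all at B3LYP-D3(BJ)/def2-SVP in the gas phase, the geometries and harmonic frequencies too. Zero-point energy is what a molecule's vibrations keep at absolute zero; a barrier takes in its change from starting point to saddle point. This step's barrier: 63.9 kcal/mol in electronic energy, 61.4 kcal/mol with zero-point energy; the correction is -2.5 kcal/mol. Four in five of 49 counted steps of the class show a correction from -3.1 kcal/mol to -1.4 kcal/mol, median -2.2 kcal/mol; this step's correction lies inside that range. A margin of 0.9 kcal/mol around the electronic barrier less 2.2 kcal/mol took in at least four in five of these steps: keep it for a further step. Checked on this step itself: 61.7 kcal/mol from the rule, 61.4 kcal/mol from the calculation, a distance of 0.3 kcal/mol, inside the margin.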